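The frontier orbital energies of the two molecules open this case, and the names come with them: partner A is `[CH:13]1=[CH:4][C:12](c2ccco2)=[CH:1][CH2:6][CH2:11]1`, which bears C1, H11, C4, C6, H6, C11, C12 and C13, and partner B is `[CH2:5]=[CH2:8]`, which bears C5 and C8. Partner A has the HOMO of partner A at -5.4 eV at B3LYP-D3(BJ)/def2-SVP and the LUMO of partner A at -1.2 eV at B3LYP-D3(BJ)/def2-SVP. Partner B has the HOMO of partner B at -7.5 eV at B3LYP-D3(BJ)/def2-SVP and the LUMO of partner B at 0.1 eV at B3LYP-D3(BJ)/def2-SVP. Of the two pairings of an occupied with an empty level, the gap from the HOMO of partner B to the LUMO of partner A at B3LYP-D3(BJ)/def2-SVP, 6.4 eV, is larger than the gap from the HOMO of partner A to the LUMO of partner B at B3LYP-D3(BJ)/def2-SVP, 5.6 eV.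

What do these two molecules do with each other? The step as drawn is `c1coc([C:12]2=[CH:1][CH2:6][CH2:11][CH:13]=[CH:4]2)c1.[CH2:5]=[CH2:8]>>c1coc(-[c:12]2[cH:4][cH:13][cH:11][cH:6][cH:1]2)c1.[CH3:5][CH3:8]`. The step drawn here, read from left to right, is a transfer of two hydrogens from a dihydroarene to an alkene, drawn as one step. Partner A has a six-membered carbon ring with a five-membered oxygen ring as its substituent. The oxygen ring stands on C12, and C1 links C12 to C6. The two bonds that must break are H6-C6 and C11-H11, on the adjacent ring carbons C6 and C11. The two bonds that must form are H6-C5 and H11-C8. C5-C8 drops to a single bond.

Do the two hydrogens move as a pair? How long are the four bonds at the saddle point, and how far have they come? By bond order is meant the Wiberg bond order in the IAO basis, by charge the IAO charge, at B3LYP-D3(BJ)/def2-SVP. Partner A begins with H6-C6 measuring 1.11 Å at the reactant end of the path and C11-H11 measuring 1.10 Å. The saddle point shows 1.45 Å for H6-C5 and 1.49 Å for H11-C8 and 1.31 Å for H6-C6 and 1.28 Å for C11-H11 at the transition state. In the calculation, along the path H6-C5 and H11-C8 change together, and along the path H6-C6 and C11-H11 change together. For the new bonds, the bond order of H6-C5 at the transition state, 0.39, and that of H11-C8, 0.36, are about the same. On the side of partner A, the bond order of H6-C6 at the transition state, 0.53, and that of C11-H11, 0.57, are about the same. The path has a single stage. Across all four, the four forming and breaking bonds have made 40% of their change in bond order on average at the transition state, and the saddle point is early.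

What does it cost to bend each partner into its shape at the saddle point, and what comes back from their contact? What follows is electronic energy at ωB97M-V/def2-TZVP on geometries from B3LYP-D3(BJ)/def2-SVP in the gas phase wherever nothing else is named, with each barrier counted from the separated molecules. On the cost, the electronic distortion energy of partner B at B3LYP-D3(BJ)/def2-SVP in the gas phase, 10.3 kcal/mol, is smaller than that of partner A, 31.3 kcal/mol. Against this stands an electronic interaction energy of -18.6 kcal/mol between the two distorted partners at the transition state at B3LYP-D3(BJ)/def2-SVP in the gas phase.

How high is the barrier? The calculation arrives at a barrier in electronic energy above the separated molecules at ωB97M-V/def2-TZVP//B3LYP-D3(BJ)/def2-SVP in the gas phase that comes to 34.2 kcal/mol. Where does the step end? Its end point is a reaction energy in electronic energy between the separate, relaxed molecules of the two sides at ωB97M-V/def2-TZVP//B3LYP-D3(BJ)/def2-SVP in the gas phase that comes to -39.6 kcal/mol.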